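Take the bonds that have to be made and broken, and read them by their atom labels off this reaction: `C[C@@H:6]1[C:9](C(F)(F)F)=[CH:7][CH2:4][S:5]1(=O)=O>>C/[CH:6]=[C:9](\C(F)(F)F)[CH:7]=[CH2:4].O=[S:5]=O`. Which bonds break? C6-S5 breaks and C4-S5 breaks, so S5 leaves the carbon skeleton and takes both of its oxygens along. What is made? No new connection between two atoms appears: C6-C9 rises to a double bond, C7-C4 rises to a double bond, and C9-C7 drops to a single bond.

Now look at the reactant on its own, `C[C@@H:6]1[C:9](C(F)(F)F)=[CH:7][CH2:4][S:5]1(=O)=O`. You see a five-membered ring of S5, C6, C9, C7 and C4, with the one carbon-carbon double bond drawn between C9 and C7. S5 bears two oxygens and is joined to two ring carbons, C6 and C4. Are those two carbons alike? They are different: C6 carries a methyl group and a hydrogen and is a stereocentre as drawn, whereas C4 is a methylene. Along the ring, C9 carries the trifluoromethyl group and C7 carries a hydrogen.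

What do you have at the end? One molecule has become two: `O=S=O`, which is sulfur dioxide, and the diene `[CH2:4]=[CH:7]/[C:9](=[CH:6]/C)C(F)(F)F`. Follow the four ring carbons in a row, C6, C9, C7, C4, and you find them in the diene in that same sequence, now with two double bonds where the ring had one. C6 is no stereocentre in the diene. As drawn, its methyl group and the trifluoromethyl group on C9 lie on the same side of the C6-C9 double bond.

All five bond changes belong to one step, so there is one saddle point to ask about. How high is it?

Energies are electronic, at B3LYP-D3(BJ)/def2-SVP; the barrier is counted from the minimum at the reactant end of the path; each number in a solvent rests on single points at the gas-phase geometries and is set against the gas phase; 0.5 kcal/mol or less counts as about the same. The calculation gives the loss of S5 from the ring a barrier of 20.4 kcal/mol in the gas phase. With the conductor-like model, acetonitrile raises the barrier by 1.1 kcal/mol; toluene raises it by 0.7 kcal/mol. With SMD, acetonitrile raises the barrier by 1.1 kcal/mol; toluene raises it by 0.5 kcal/mol: the second counts as about the same as in the gas phase. Which of the two continuum models is used, the conductor-like one or SMD, moves the barrier by no more than 0.5 kcal/mol for either solvent. By charge is meant the IAO charge. The labelled atoms are S5 and the four ring carbons C6, C9, C7 and C4, and the bonds that change at them are C6-S5, C4-S5, C6-C9, C7-C4 and C9-C7. The labelled atoms bear 0.61 e less charge, whatever its sign, at the transition state than at the reactant end of the path. Of every 100 steps computed alike whose labelled atoms bear over 0.10 e less charge, signs aside, at the transition state, acetonitrile in the conductor-like model lowers the barrier in 31, leaves it about the same in 35 and raises it in 34: this step is one of the 34 with the higher barrier; in SMD acetonitrile raises this step's barrier. B3LYP-D3(BJ)/def2-SVP puts this step's gas-phase barrier too low: on the same geometries ωB97M-V/def2-TZVP gives 33.5 kcal/mol.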